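In `C=C/[CH:2]=[N+:8](/C)[O-:5].C[C:4](C1CC1)=[CH2:9]>>C=C[C@@H:2]1[N:8](C)[O:5][C@:4](C)(C2CC2)[CH2:9]1`, C2 carries a vinyl group and one hydrogen and is joined to N8, which bears a methyl group and O5. On the other partner, C4 bears a methyl group and a cyclopropyl group, while C9 is an unsubstituted methylene end. The step drawn here, read from left to right, is a 1,3-dipolar cycloaddition of a nitrone to an alkene. Two bonds form, C2-C9 and O5-C4, and a five-membered ring closes through C2, N8, O5, C4 and C9. C2-N8 drops to a single bond, and so does C9-C4.

The forecaster reasoned that this alkene was electronically neutral. The barrier should then sit moderately above the smallest values seen with strongly activated partners. The vinyl group on C2 should narrow the frontier-orbital gap of the dipole. Some conjugation energy would be lost as C2 became tetrahedral. The forecaster thought that the methyl and cyclopropyl groups on C4 would raise the barrier relative to a monosubstituted alkene. The forecaster reasoned that two pi bonds would become two sigma bonds, one of them a strong carbon-oxygen bond. The new five-membered ring should add little cost of its own. Lost conjugation and the new quaternary carbon should temper the energy released.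

The next question is how high the saddle point stands. The level is ωB97M-V/def2-TZVP//B3LYP-D3(BJ)/def2-SVP in the gas phase, the energies are given in electronic energy and a barrier is counted from the separated molecules, unless something else is named. The calculation gives a 15.1 kcal/mol barrier in electronic energy above the separated molecules at ωB97M-V/def2-TZVP//B3LYP-D3(BJ)/def2-SVP in the gas phase for this step. The blind forecast of 15.5 kcal/mol for the barrier in electronic energy above the separated molecules at ωB97M-V/def2-TZVP//B3LYP-D3(BJ)/def2-SVP in the gas phase was 0.4 kcal/mol too high, which counts as a hit.

Other levels can be applied to the same saddle point. Level after level on the same structures (the saddle point and the minima on both sides, from B3LYP-D3(BJ)/def2-SVP), the barrier in electronic energy above the separated molecules in the gas phase reads 10.9 kcal/mol at B3LYP-D3(BJ)/def2-SVP, 16.7 kcal/mol at B3LYP-D3(BJ)/def2-TZVP, 14.7 kcal/mol at PBE0-D3(BJ)/def2-TZVP, 15.6 kcal/mol at ωB97X-D/6-311+G(d,p) and 15.1 kcal/mol at ωB97M-V/def2-TZVP. Each of these can also be set beside the level of the geometry itself. With one functional kept throughout, set against B3LYP-D3(BJ)/def2-SVP, B3LYP-D3(BJ)/def2-TZVP//B3LYP-D3(BJ)/def2-SVP raises the barrier, counted from the separated molecules, by 5.8 kcal/mol; both barriers are in electronic energy in the gas phase. In a second pairing, set against B3LYP-D3(BJ)/def2-SVP, PBE0-D3(BJ)/def2-TZVP//B3LYP-D3(BJ)/def2-SVP raises the barrier, counted from the separated molecules, by 3.8 kcal/mol; both barriers are in electronic energy in the gas phase. A third pairing completes the comparison: set against B3LYP-D3(BJ)/def2-SVP, ωB97X-D/6-311+G(d,p)//B3LYP-D3(BJ)/def2-SVP raises the barrier, counted from the separated molecules, by 4.7 kcal/mol; both barriers are in electronic energy in the gas phase.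

Continuum media come last, in four settings. With the first, going from the gas phase to a conductor-like polarizable continuum model of acetonitrile at B3LYP-D3(BJ)/def2-SVP, in electronic energy, raises the barrier, counted from the separated molecules, by 3.4 kcal/mol. The second setting keeps the solvent under another model: going from the gas phase to the SMD (solvation model based on density) continuum model of acetonitrile at B3LYP-D3(BJ)/def2-SVP, in electronic energy, raises the barrier, counted from the separated molecules, by 3.4 kcal/mol. A third setting turns to another solvent: going from the gas phase to a conductor-like polarizable continuum model of toluene at B3LYP-D3(BJ)/def2-SVP, in electronic energy, raises the barrier, counted from the separated molecules, by 1.9 kcal/mol. The fourth keeps that solvent: going from the gas phase to the SMD (solvation model based on density) continuum model of toluene at B3LYP-D3(BJ)/def2-SVP, in electronic energy, raises the barrier, counted from the separated molecules, by 2.6 kcal/mol.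

What remains is where the step leads. The geometry's own level gives a reaction energy of -12.2 kcal/mol in electronic energy between the minima at the two ends of the path at B3LYP-D3(BJ)/def2-SVP in the gas phase. The path ends with a reaction energy of -21.5 kcal/mol in electronic energy between the minima at the two ends of the path at ωB97M-V/def2-TZVP//B3LYP-D3(BJ)/def2-SVP in the gas phase. The step has a reaction energy of -33.9 kcal/mol in electronic energy between the separate, relaxed molecules of the two sides at ωB97M-V/def2-TZVP//B3LYP-D3(BJ)/def2-SVP in the gas phase. Concerning the energy of the whole step, the blind forecast of -30.0 kcal/mol for the reaction energy in electronic energy between the separate, relaxed molecules of the two sides at ωB97M-V/def2-TZVP//B3LYP-D3(BJ)/def2-SVP in the gas phase was 3.9 kcal/mol too high.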